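In the reactant an aldehyde group sits on a carbon of a four-membered oxetane ring, and that ring carbon carries one hydrogen of its own: `O=[CH:3][CH:6]1COC1>>[H][H].O=[C:3]=[C:6]1COC1`. This step is classed by the bonds that change in it: a hydrogen-hydrogen bond forms, two carbon-hydrogen bonds break and a carbon-carbon single bond becomes a double bond; the other members are steps that start from one molecule, taken from two public data sets and computed anew, that share this pattern. For the class it counts which bonds change and which of them share an atom, nothing else in the molecule; no member has more than 9 non-hydrogen atoms. The single reactant is this oxetane aldehyde, and the two products are dihydrogen and a ketene. C3 is the aldehyde carbon: it bears the carbonyl oxygen, the aldehyde hydrogen H3 and C6. C6 is the ring carbon: besides C3 it bears H6 and two methylene groups, and each of these methylene groups links it to the ring oxygen. H3 and H6 stand on neighbouring carbons, one at each end of the C3-C6 bond. The C3-H3 bond breaks, the C6-H6 bond breaks, and a new H3-H6 bond forms between the two hydrogens. C3-C6 rises to a double bond. In the ketene, C3 bears the oxygen by its carbonyl double bond and C6 by the new double bond, and C6 carries its two methylene groups and C3, with both hydrogens gone. At the saddle point of this step, C3, C6, H6 and H3 form a ring of four atoms. The two barriers told here count from the minimum at the reactant end of the path; in this class one molecule passes through the saddle point; all at B3LYP-D3(BJ)/def2-SVP, geometries and harmonic frequencies too, as an ideal gas at 298.15 K and 1 atm. A free energy of activation holds more than the electronic barrier: the changes in zero-point energy and thermal enthalpy, and the entropy change times minus the temperature. This step's barrier: 82.9 kcal/mol in electronic energy, 76.8 kcal/mol in free energy; the correction is -6.1 kcal/mol. Counted over 87 of the class's steps, the correction has a median of -6.6 kcal/mol; the middle four fifths reach from -7.8 kcal/mol to -5.6 kcal/mol; the step told here lies inside that range. A margin of 1.2 kcal/mol around the electronic barrier less 6.6 kcal/mol took in at least four in five of these steps: keep it for a further step. Applied here the rule yields 76.3 kcal/mol, the calculation 76.8 kcal/mol; that leaves 0.5 kcal/mol, which is inside the margin.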